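`COC(OC)/[CH:9]=[CH:8]/[CH2:6][N+:4](C)(C)[O-:5]`

We have two bonds to watch on this board: C9-O5 has to form and C6-N4 has to break. Let us draw the step for the dimethoxymethyl member, `COC(OC)/[CH:9]=[CH:8]/[CH2:6][N+:4](C)(C)[O-:5]>>COC(OC)[C@@H:9]([CH:8]=[CH2:6])[O:5][N:4](C)C`. Read along the chain: O5 sits on N4 with a negative formal charge, N4 carries the positive charge and two methyl groups, N4 is bonded to C6, C6 is joined to C8, and C8 is doubly bonded to C9. The oxygen stays on N4 and has to reach across to C9. C9-C8 drops to a single bond and C8-C6 rises to a double bond in the same step, and both formal charges are gone in the product.

Beside it we draw `C[N+:4](C)([O-:5])[CH2:6]/[CH:8]=[CH:9]/c1cccc(F)c1`, the same chain with the 3-fluorophenyl group on C9 where the other member has the dimethoxymethyl group. That is the one change. It stands directly on C9, an atom that gains a bond, and O5, N4, C6 and C8 carry the same groups in both molecules. What does a swap at that carbon do to the barrier? What differs between the two transition states, bond by bond? And where does each member end up?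

For every energy on this board, the level is ωB97M-V/def2-TZVP//B3LYP-D3(BJ)/def2-SVP in the gas phase, the energies are given in electronic energy and a barrier is counted from the reactant at its lowest located minimum, unless something else is named. Now the swap itself: going from the 3-fluorophenyl member to the dimethoxymethyl member lowers the barrier in electronic energy above the reactant at its lowest located minimum at ωB97M-V/def2-TZVP//B3LYP-D3(BJ)/def2-SVP in the gas phase by 1.6 kcal/mol, from 20.4 kcal/mol to 18.8 kcal/mol.

The group stands on C9. The bond to ask about next is C9-O5, the one that ends on that carbon. The optimised saddle points have C9-O5 at 2.17 Å at the transition state of the dimethoxymethyl member and C9-O5 at 2.20 Å at the transition state of the 3-fluorophenyl member. Then we walk to the other end of the chain, to the bond that breaks. C6-N4 at the transition state of the 3-fluorophenyl member, 2.24 Å, is longer than that bond at the transition state of the dimethoxymethyl member, 2.16 Å.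

To say how each bond has moved we need a scale, and bond orders are Wiberg bond orders in the IAO basis, at B3LYP-D3(BJ)/def2-SVP. Which bond has moved further within each member? At the transition state of the dimethoxymethyl member, C6-N4 is further along than C9-O5, and at the transition state of the 3-fluorophenyl member, C9-O5 is less advanced than C6-N4. Now both bonds at once, for the share of the change made by the saddle point. The mean share of their change in bond order that the two forming and breaking bonds have made at the transition state of the 3-fluorophenyl member, 47%, and that at the transition state of the dimethoxymethyl member, 45%, are about the same. How evenly are the two bond changes shared? The synchronicity at the transition state of the dimethoxymethyl member, 0.67, is larger than that at the transition state of the 3-fluorophenyl member, 0.59. Where on the path does the saddle point stand? The transition state is central in both members.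

Then the products, `[CH2:6]=[CH:8][C@@H:9]([O:5][N:4](C)C)C(OC)OC` and `[CH2:6]=[CH:8][C@@H:9]([O:5][N:4](C)C)c1cccc(F)c1`, each with O5 on C9 and a double bond between C8 and C6. The reaction energy in electronic energy between the reactant and the product, each at its lowest located minimum at ωB97M-V/def2-TZVP//B3LYP-D3(BJ)/def2-SVP in the gas phase for the 3-fluorophenyl member, -11.4 kcal/mol, is higher than that for the dimethoxymethyl member, -14.6 kcal/mol. Another comparison of the two barriers goes on the board: the barrier in electronic energy above the reactant at its lowest located minimum at B3LYP-D3(BJ)/def2-SVP in the gas phase for the 3-fluorophenyl member, 9.2 kcal/mol, and that for the dimethoxymethyl member, 9.5 kcal/mol, are about the same.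

One question remains for the pair. Does the C6-N4 distance at the transition state go along with the barrier here?

In this pair the lower barrier in electronic energy above the reactant at its lowest located minimum at ωB97M-V/def2-TZVP//B3LYP-D3(BJ)/def2-SVP in the gas phase goes with the shorter C6-N4 distance at the transition state.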